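Question: for the endo cycloaddition drawn as `C[C:9](=[CH2:5])[C:8](C)=[O:3].C1C[CH:4]=[CH:6]O1>>C[C:9]1=[C:8](C)[O:3][C@H:6]2OCC[C@H:4]2[CH2:5]1`, how high is the barrier, how long are the two new bonds at the saddle point, and where on the path does that saddle point lie?

The forecaster could see the drawn structures, the bonds that change, the level and the medium. It could see no energy, no distance and no bond order from the calculation. To fix the names, partner A is `[CH2:5]=[C:9](C)[C:8](C)=[O:3]`, which bears O3, C5, C8 and C9, and partner B is `[CH:4]1=[CH:6]OCC1`, which bears C4 and C6. As drawn, C5-C4 forms and O3-C6 forms, and a new six-membered ring results that shares an edge with the five-membered ring of partner B. Within partner A, C5-C9 drops to a single bond, C8-O3 drops to a single bond, and C9-C8 rises to a double bond. In partner B, C4-C6 drops to a single bond.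

The forecaster reasoned that the ring oxygen next to C6 makes C4 the nucleophilic carbon of partner B. It reasoned that C5 is the electrophilic end of partner A, so C5-C4 should be the bond that the pairing of the two partners pushes along. The forecaster therefore expected the two bonds to form very unevenly, with the carbon-carbon contact close and the carbon-oxygen contact still long. Oxygen was thought to be a poor partner for bonding at that point of the path, and C6 was expected to carry positive charge. On the energy, the forecaster argued that the methyl group on C9 should take a little reactivity from partner A and that the methyl group on C8 would matter little. It reasoned that no catalyst helps and that the cost of bringing the partners together would already be paid in the complex. From the expected state of the two bonds the forecaster concluded that the saddle point would lie early on the path.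

Now the calculation, beginning with the geometry. The reacting atoms form a ring of six atoms at the saddle point, and the optimised structure has a C5-C4 distance of 1.97 Å at the transition state. On this carbon-carbon contact, the forecast of 2.10 Å for C5-C4 came out 0.13 Å too long, which counts as a hit. Across the ring, the same structure shows an O3-C6 distance of 2.35 Å. The forecast of 2.60 Å for O3-C6 came out 0.25 Å too long.

How far have the bonds come at that point? A word on the measure: bond orders are Wiberg bond orders in the IAO basis, at B3LYP-D3(BJ)/def2-SVP. By this measure C5-C4 has covered 51% of the way to its product bond order at the transition state, and O3-C6 has covered 20% of the way to its product bond order. For the pair, the two forming bonds have made 35% of their change in bond order on average. As to the place of the saddle point on the path, the blind forecast that the transition state would be early holds: the saddle point is early.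

The height remains. The convention for the energies is this: barriers are counted from the complex of the two partners; unless something else is named they are given in free energy (harmonic, 1 M), in the gas phase, at ωB97M-V/def2-TZVP//B3LYP-D3(BJ)/def2-SVP. The climb from the complex to the saddle point is a barrier in free energy (harmonic, 1 M) above the complex of the two partners at ωB97M-V/def2-TZVP//B3LYP-D3(BJ)/def2-SVP in the gas phase that comes to 29.1 kcal/mol. For that quantity, the blind forecast of 25.0 kcal/mol for the barrier in free energy (harmonic, 1 M) above the complex of the two partners at ωB97M-V/def2-TZVP//B3LYP-D3(BJ)/def2-SVP in the gas phase came out 4.1 kcal/mol too low.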